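In `C[CH:2]=[CH2:6].N[NH:1][CH:4]=O>>C[C@H:2]([CH:4]=O)[CH2:6][NH:1]N`, which bonds have to be made and broken between C2, C4, C6 and N1?

The steps of one class all share one pattern of changing bonds between the same elements; in this step a carbon-carbon bond forms, a carbon-nitrogen bond forms, a carbon-nitrogen bond breaks and a carbon-carbon double bond becomes a single bond; the members are steps that start from two molecules, taken from a public data set and computed anew. For the class it counts which bonds change and which of them share an atom, nothing else in the molecules; no member has more than 10 non-hydrogen atoms.

C2-C4 and C6-N1 are the two bonds to make, N1-C4 is the one to break, and C2-C6 drops to a single bond. The alkene partner is propene, `[CH2:6]=[CH:2]C`: C2 is its inner alkene carbon and bears the methyl group and one hydrogen, while C6 is the methylene end. The other partner is formylhydrazine, `N[NH:1][CH:4]=O`: N1 bears one hydrogen, the terminal amino group and the formyl carbon C4, and C4 bears one hydrogen and a doubly bonded oxygen; N1-C4 is its amide bond. At the saddle point the reacting atoms form a ring of four atoms, running C2, C4, N1, C6. In the product `C[C@H:2]([CH:4]=O)[CH2:6][NH:1]N`, C2 bears the formyl group and is a stereocentre, drawn with one configuration, and C6 bears N1, the inner nitrogen of a hydrazine chain ending in the amino group.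

Measured from the separated molecules, the two barriers share one level, B3LYP-D3(BJ)/def2-SVP in the gas phase, which also gave geometries and harmonic frequencies; in this class two molecules meet at the saddle point. No vibration is ever at rest; what all of them keep at absolute zero is the zero-point energy, and its change enters the barrier. The electronic barrier of this step, 50.6 kcal/mol, becomes 52.0 kcal/mol with zero-point energy: the correction amounts to +1.4 kcal/mol. In the 210 steps counted for this class the median correction is +1.1 kcal/mol, four in five from +0.3 kcal/mol to +1.9 kcal/mol; this step's correction lies inside that range. With 1.1 kcal/mol added, the electronic barrier met the barrier with zero-point energy within 0.8 kcal/mol in at least four of five counted steps; the same serves for a further step of the class. Here: 51.7 kcal/mol by the sum, 52.0 kcal/mol by the calculation: 0.3 kcal/mol apart, inside the margin.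

How often such an estimate holds was counted on some computed cases of the class; for further cases it may hold less often.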